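Let's begin with what you can read off the drawings. In `C[S:3]C`, S3 carries two methyl groups. In `CC(C)[CH2:4][Br:8]`, C4 is a methylene carbon bearing Br8, and its other neighbour is a carbon with two methyl groups and one hydrogen. Now write the whole change: `C[S:3]C.CC(C)[CH2:4][Br:8]>>CC(C)[CH2:4][S+:3](C)C.[Br-:8]`. What has to happen? S3-C4 forms and C4-Br8 breaks. The left side is neutral, while the right side holds a cation and a bromide anion.

The step drawn here, read from left to right, is a bimolecular alkylation of a sulfide by an alkyl halide to a sulfonium salt.

So what would you forecast from the structures alone? One would expect a polar continuum to help once charge appears along the way. The forecaster reasoned that the primary carbon C4 should be open to attack. It also reasoned that the branching next to C4 should hamper the incoming sulfur and add a surcharge to the barrier. The forecaster argued that the new carbon-sulfur bond would be weaker than the carbon-bromine bond lost. It concluded that the driving force would rest on solvation of the two ions. The forecaster expected a barrier typical of a sulfide meeting an alkyl bromide in a polar aprotic medium, plus that surcharge. It also expected a reaction energy on the downhill side once the ions were solvated.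

How high is the climb, then? What follows is electronic energy at ωB97M-V/def2-TZVP on geometries from B3LYP-D3(BJ)/ma-def2-SVP (with p functions on hydrogen) in a conductor-like polarizable continuum model of acetonitrile wherever nothing else is named, with each barrier counted from the separated molecules; the geometries were optimised in that medium too. The climb to the saddle point comes out as an 18.6 kcal/mol barrier in electronic energy above the separated molecules at ωB97M-V/def2-TZVP//B3LYP-D3(BJ)/ma-def2-SVP (with p functions on hydrogen) in a conductor-like polarizable continuum model of acetonitrile.

The blind forecast of 25.0 kcal/mol for the barrier in electronic energy above the separated molecules at ωB97M-V/def2-TZVP//B3LYP-D3(BJ)/ma-def2-SVP (with p functions on hydrogen) in a conductor-like polarizable continuum model of acetonitrile lies 6.4 kcal/mol over the calculated value.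

You now have the starting figure, so let's go through the other kinds of energy one at a time. Zero-point energy comes next, and the calculation gives an 18.9 kcal/mol barrier in electronic energy with zero-point energy above the separated molecules at ωB97M-V/def2-TZVP//B3LYP-D3(BJ)/ma-def2-SVP (with p functions on hydrogen) in a conductor-like polarizable continuum model of acetonitrile. Enthalpy brings a 19.1 kcal/mol barrier in enthalpy above the separated molecules at ωB97M-V/def2-TZVP//B3LYP-D3(BJ)/ma-def2-SVP (with p functions on hydrogen) in a conductor-like polarizable continuum model of acetonitrile. And free energy? The harmonic treatment leads to a 29.1 kcal/mol barrier in free energy (harmonic, 1 atm) above the separated molecules at ωB97M-V/def2-TZVP//B3LYP-D3(BJ)/ma-def2-SVP (with p functions on hydrogen) in a conductor-like polarizable continuum model of acetonitrile.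

What about the soft vibrations? The treatment of low modes after Grimme gives each vibration an entropy between that of a harmonic oscillator and that of a free rotor, closer to the rotor the softer the vibration, while zero-point energy and enthalpy stay harmonic. With that treatment you arrive at a 30.3 kcal/mol barrier in free energy (low modes after Grimme, 1 atm) above the separated molecules at ωB97M-V/def2-TZVP//B3LYP-D3(BJ)/ma-def2-SVP (with p functions on hydrogen) in a conductor-like polarizable continuum model of acetonitrile.

The standard state is the last thing to vary. The harmonic treatment now offers a 27.2 kcal/mol barrier in free energy (harmonic, 1 M) above the separated molecules at ωB97M-V/def2-TZVP//B3LYP-D3(BJ)/ma-def2-SVP (with p functions on hydrogen) in a conductor-like polarizable continuum model of acetonitrile. The low-mode treatment offers a 28.4 kcal/mol barrier in free energy (low modes after Grimme, 1 M) above the separated molecules at ωB97M-V/def2-TZVP//B3LYP-D3(BJ)/ma-def2-SVP (with p functions on hydrogen) in a conductor-like polarizable continuum model of acetonitrile.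

Now keep the geometries and change the functional. The barrier in electronic energy above the separated molecules in a conductor-like polarizable continuum model of acetonitrile, always with the saddle point and the minima on both sides as optimised at B3LYP-D3(BJ)/ma-def2-SVP (with p functions on hydrogen), comes to 12.4 kcal/mol at B3LYP-D3(BJ)/ma-def2-SVP (with p functions on hydrogen), 12.8 kcal/mol at B3LYP-D3(BJ)/def2-TZVP, 18.9 kcal/mol at M06-2X/def2-TZVP, 19.3 kcal/mol at ωB97X-D/def2-TZVP and 18.6 kcal/mol at ωB97M-V/def2-TZVP.

And the medium? Here you start from the isolated molecules. Going from the gas phase to a conductor-like polarizable continuum model of dichloromethane at B3LYP-D3(BJ)/ma-def2-SVP (with p functions on hydrogen), both on the geometries optimised in a conductor-like polarizable continuum model of acetonitrile, in electronic energy, lowers the barrier, counted from the separated molecules, by 7.0 kcal/mol. Going from the gas phase to a conductor-like polarizable continuum model of acetonitrile at B3LYP-D3(BJ)/ma-def2-SVP (with p functions on hydrogen), both on the geometries optimised in a conductor-like polarizable continuum model of acetonitrile, in electronic energy, lowers the barrier, counted from the separated molecules, by 8.0 kcal/mol. Going from the gas phase to a conductor-like polarizable continuum model of water at B3LYP-D3(BJ)/ma-def2-SVP (with p functions on hydrogen), both on the geometries optimised in a conductor-like polarizable continuum model of acetonitrile, in electronic energy, lowers the barrier, counted from the separated molecules, by 8.1 kcal/mol.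

Where does the step lead? The path ends with a reaction energy of -9.8 kcal/mol in electronic energy between the minima at the two ends of the path at ωB97M-V/def2-TZVP//B3LYP-D3(BJ)/ma-def2-SVP (with p functions on hydrogen) in a conductor-like polarizable continuum model of acetonitrile. The calculation also yields a reaction energy of -10.1 kcal/mol in electronic energy between the minima at the two ends of the path at B3LYP-D3(BJ)/ma-def2-SVP (with p functions on hydrogen) in a conductor-like polarizable continuum model of acetonitrile. The two product species, taken apart, give a reaction energy of -8.4 kcal/mol in electronic energy between the separate, relaxed molecules of the two sides at ωB97M-V/def2-TZVP//B3LYP-D3(BJ)/ma-def2-SVP (with p functions on hydrogen) in a conductor-like polarizable continuum model of acetonitrile.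

The blind forecast of -3.0 kcal/mol for the reaction energy in electronic energy between the separate, relaxed molecules of the two sides at ωB97M-V/def2-TZVP//B3LYP-D3(BJ)/ma-def2-SVP (with p functions on hydrogen) in a conductor-like polarizable continuum model of acetonitrile lies 5.4 kcal/mol over the calculated value.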